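On seeing `C1[C@@H](NCc2cc3c(OCCS3)cn2)CO[C@@H:3](C1)[C@H:8](Cn1c2c(ccc1=O)ccc(OC)n2)[O:1][C:4](=[O:2])C>>[C@H]1(NCc2ncc3OCCSc3c2)CO/[C:3](CC1)=[CH:8]/Cn1c2c(ccc1=O)ccc(n2)OC.C[C:4](=[O:1])[OH:2]`, the forecaster thought first of one cyclic, intramolecular act with no base or catalyst involved. In kind, the step is a loss of acetic acid from an acetate.

What can be read off the drawing? C8 carries the acetate through O1, and C3, a ring carbon bonded to the ring oxygen, carries H3. Between reactant and products, C8-O1 breaks, C3-H3 breaks, O2-H3 forms, C4-O2 becomes single, and O1-C4 and C8-C3 become double.

What would such an act cost? The forecaster expected the carbonyl oxygen O2 to reach over and take H3 from C3 as C8-O1 broke. The forecaster reasoned that in the gas phase the molecule would have to pay for stretching a strong carbon-oxygen bond and a carbon-hydrogen bond at once. The forecaster reasoned that C8 would take on partial cationic character and that the acetate would take on negative charge. A secondary centre should help, but the neighbours of C8 should stabilise that charge poorly, since both would withdraw inductively. Against this, the forecaster argued that the bond to H3 should be somewhat weakened by the ring oxygen and that the forming double bond should gain from that oxygen's lone pairs. These effects should roughly cancel, and the forecaster concluded that the barrier would lie close to that of an ordinary secondary acetate. The forecaster assumed that few rotors would be frozen at the cyclic transition state, so that the free energy barrier should lie close to the electronic one. For the geometry, the forecaster expected C8-O1 to be strongly stretched by an advanced ionic cleavage. H3 should sit roughly between C3 and O2.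

What has to be known now? The height of the barrier comes first, then the state of each bond at the saddle point.

A neural network potential named OrbMol v2 provided both energies and geometries. The potential aims to copy ωB97M-V/def2-TZVPD. A small network taught on like steps at the potential's target DFT level adjusted the electronic energies and left the geometries unchanged. For all that comes next, counting starts at the minimum at the start of the path, in gas-phase free energy (low modes after Grimme, at 298 K and 1 atm).

What is the barrier, then? The computation shows a barrier that comes to 46.2 kcal/mol. The blind forecast of 44.0 kcal/mol for the barrier ended up 2.2 kcal/mol too low. And what separates the two sides of the step? Between them lies a 1.7 kcal/mol reaction energy, from start to end of the path, where the products lie together as one complex. One initial conformer lies behind the barrier.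

Which bonds carry what at the transition state? Bond orders are Wiberg values, taken from GFN2-xTB. Around the acetate carbon C4 the saddle point shows C4-O2 with a bond order of 1.42 in the transition state and O1-C4 with a bond order of 1.48. Between the two carbons of the new double bond stands C8-C3 with a bond order of 1.32. The two bonds to the hydrogen come to C3-H3 with a bond order of 0.48 and O2-H3 with a bond order of 0.31. The bond to the acetate oxygen shows C8-O1 with a bond order of 0.29.

What do the distances say? The optimised structures carry C8-O1 at 1.44 Å at the start of the path and C8-O1 at 2.05 Å at the saddle. The forecast of 2.10 Å for C8-O1 came out 0.05 Å too long. How long is the carbon-hydrogen bond that breaks? The same structures have C3-H3 of length 1.10 Å at the path's reactant end and C3-H3 at 1.28 Å at the saddle point. And the bond that forms to the hydrogen? The computed geometries set O2-H3 at 0.98 Å at the path's end beside O2-H3 measuring 1.38 Å at the saddle. The forecast of 1.27 Å for O2-H3 ended up 0.11 Å too short. Thermal terms were taken from the potential without the correction.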